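The reactant `C[C:3](C)([OH:5])[C@H:7](N)[CH2:8]O` has two neighbouring carbon centres. C3 carries two methyl groups and the hydroxyl oxygen O5. Its neighbour C7 carries an amino group, one hydrogen and the methylene carbon C8, and C8 bears a hydroxyl group of its own. C3 carries no hydrogen in either structure, and C7 carries one in both.

The product `C[C:3](C)([CH2:8]O)[C@@H:7](N)[OH:5]` keeps the two methyl groups on C3 and the amino group on C7, and C3 and C7 stay bonded. C8, with its hydroxyl group, is now bonded to C3, and O5 is now bonded to C7. The oxygen on C8 keeps its bond to C8 in both structures.

So four bonds are at stake: C3-C8 forms, C7-O5 forms, C7-C8 breaks and C3-O5 breaks. The hydroxyl oxygen O5 and the methylene carbon C8 trade places between the two centres.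

Four changes on two neighbouring carbons leave open how they are spread along the path. Barriers are counted from the minimum at the reactant end of the path; unless something else is named they are given in electronic energy, in the gas phase, at B3LYP-D3(BJ)/def2-SVP. The bond orders are of Wiberg's kind, in the IAO basis. The atoms to look at are C3, C7, C8 and O5: at 1% of the stretch of the path in which the bonds change the electronic energy at B3LYP-D3(BJ)/def2-SVP in the gas phase is 30.6 kcal/mol above the minimum at the reactant end of the path, with C3-C8 at 2.50 Å (bond order 0.01), C7-O5 at 2.47 Å (0.01), C7-C8 at 1.71 Å (0.89), C3-O5 at 1.69 Å (0.83).

Where on the way does the transition state lie? The transition state lies at 48% of the stretch of the path in which the bonds change. The climb to that saddle point comes out as a barrier of 94.5 kcal/mol in electronic energy above the minimum at the reactant end of the path at B3LYP-D3(BJ)/def2-SVP in the gas phase. Beside it stands a barrier of 97.4 kcal/mol in electronic energy above the minimum at the reactant end of the path at ωB97M-V/def2-TZVP//B3LYP-D3(BJ)/def2-SVP in the gas phase.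

How far have the four bonds changed at that saddle point? The four forming and breaking bonds have made 49% of their change in bond order at the transition state, on average: by that measure (under 40% early, over 60% late) it is central; where it lies on the way, in per cent of the stretch, is another measure.

Which bond on each of the two centres has come further there? C3-O5 is further along than C3-C8 at the transition state, and at the transition state, C7-C8 is further along than C7-O5.

Do the bonds change together or one after the other? Along the path C3-O5 changes before C7-O5, and along the path C7-C8 changes before C7-O5. On C3, along the path C3-C8 lags behind C3-O5. Along the path the bonds change in one stage.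

At what place in the stretch does each bond reach half of its change? At C3, C3-O5 reaches half of its change at 33% of the stretch of the path in which the bonds change, and C3-C8 reaches half of its change at 57% of that stretch. At C7, C7-C8 reaches half of its change at 38% of that stretch, and C7-O5 reaches half of its change at 67% of that stretch.

Then the new bonds C3-C8 and C7-O5 and the old bonds C7-C8 and C3-O5 come into view once more: at 75% of the stretch of the path in which the bonds change the electronic energy at B3LYP-D3(BJ)/def2-SVP in the gas phase is 62.9 kcal/mol above the minimum at the reactant end of the path, with C3-C8 at 1.94 Å (bond order 0.74), C7-O5 at 1.99 Å (0.59), C7-C8 at 2.40 Å (0.05), C3-O5 at 2.39 Å (0.02). At 75% of that stretch the path is not yet at its end: the energy there lies 67.1 kcal/mol above the minimum at the product end of the path. The step as a whole has a reaction energy in electronic energy between the minima at the two ends of the path at B3LYP-D3(BJ)/def2-SVP in the gas phase that comes to -4.2 kcal/mol.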